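The step as drawn is `c1cc(ccc1C(Nc1nc(CCc2ccccc2)ccn1)=O)-[c:3]1[n:6][n:10][c:1]([n:5][n:7]1)C.[CH:8](=[CH2:4])OC>>C[C@@:1]12[N:10]=[N:6][C@:3](c3ccc(cc3)C(=O)Nc3nc(CCc4ccccc4)ccn3)([N:7]=[N:5]2)[CH2:4][C@@H:8]1OC`. The substrate holds a ring of six atoms: C1, N5, N7, C3, N6 and N10. C1 carries a methyl group. C3 carries a benzene ring, and the para carbon of that benzene ring carries an amide. The amide nitrogen is joined to a second ring with two nitrogens, which bears a two-carbon link to a phenyl ring. The partner is the methyl vinyl ether, a plain double bond between C8 and C4. C8 carries the methoxy group and C4 is the methylene end. Two bonds form, C3-C4 and C1-C8. In the product, C1 and C3 are bridgehead carbons, tied to each other through C4-C8 and through two bridges of two nitrogens each. As drawn there, N5-N7 and N6-N10 are double bonds, and C4-C8 has dropped to a single bond.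

As drawn, the step is a cycloaddition of an alkene to a tetrazine, as far as the bicycle that still holds nitrogen.

The forecaster had the structures, the bonds that change, the method and the questions, and no number. It reasoned that the filled orbital of the methyl vinyl ether would feed into a very low empty orbital of the ring. The forecaster expected the methoxy group to make C4 the nucleophilic end of the double bond, and it guessed that C4 would bond ahead of C8. The forecaster judged C3 the more electrophilic ring carbon, with an aryl group made somewhat electron-poor by the amide carbonyl and a donating methyl group on C1. Both effects were thought to push the same way. The forecaster concluded that the transition state should be clearly asynchronous. It expected C3-C4 to be well formed and C1-C8 to stay long. The forecaster reasoned that the methoxy group could stabilise developing positive charge at C8 and let that bond remain stretched. For the height of the barrier, the forecaster judged the polar match good and thought the ring would give up only weak stabilisation. It thought the methyl group would slightly deactivate the ring. It argued that an electronic energy would leave out the entropy penalty and include attractive dispersion between the two molecules. From all this the forecaster inferred one figure for the barrier and one length for each new bond at the saddle point.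

The origin of the energies and geometries is the neural network potential OrbMol v2. The potential imitates ωB97M-V with def2-TZVPD. A small network trained on similar steps at the potential's target DFT level corrected geometries and energies alike. Gas-phase electronic energy is meant, counted from the separated molecules.

The height comes first, and the computation yields an activation barrier of 14.9 kcal/mol. The blind forecast of 11.0 kcal/mol for the barrier was 3.9 kcal/mol too low. For the step as a whole, the two sides of the equation differ by a reaction energy that comes to -16.9 kcal/mol, between the separated, relaxed molecules of the two sides. The barrier belongs to one starting conformer.

Now the bonds themselves. GFN2-xTB supplied both the charges and the Wiberg bond orders. The two new bonds appear as C3-C4 with a bond order of 0.41 at the transition state and C1-C8 with a bond order of 0.26. The double bond of the methyl vinyl ether stands as C4-C8 with a bond order of 1.43. On the C3 side of the ring there are N7-C3 with a bond order of 1.19 and C3-N6 with a bond order of 1.17. On the C1 side there are C1-N5 with a bond order of 1.24 and C1-N10 with a bond order of 1.24. The two nitrogen pairs appear as N5-N7 with a bond order of 1.54 and N6-N10 with a bond order of 1.56.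

For a ruler to hold against the saddle point, the product has C3-C4 at 1.55 Å at the product end of the path and C1-C8 at 1.56 Å at the end of the path. The optimised saddle point has a C3-C4 separation of 2.00 Å. The guess of 2.05 Å for C3-C4 lay 0.05 Å too long. The other new bond appears in that structure as C1-C8 at 2.20 Å in the transition state. The guess of 2.50 Å for C1-C8 lay 0.30 Å too long.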